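`O=C1CC[N+:1](=[CH2:8])[N-:7]1.CC(=O)N[CH:3]=[CH2:2]>>CC(=O)N[C@@H:3]1[CH2:8][N:1]2CCC(=O)[N:7]2[CH2:2]1`

`O=C1CC[N+:1](=[CH2:8])[N-:7]1.C1CC1[CH:3]=[CH2:2]>>O=C1CC[N:1]2[CH2:8][C@H:3](C3CC3)[CH2:2][N:7]12`

The pair shown is made of two reactions of a single class: from left to right as drawn, a 1,3-dipolar cycloaddition of an azomethine imine to an alkene each time.

The single change between the two reactions is the group on C3: the acetamido member carries an acetamido group there, attached through its nitrogen, and the cyclopropyl member carries a cyclopropyl group, attached through a ring carbon. The left-hand side of each reaction holds two separate molecules. One, common to both members, has a five-membered ring containing two adjacent nitrogen atoms and a carbonyl group. In this molecule, the positively charged N1 is double-bonded to the methylene carbon C8, and N7 bears the negative charge. The other molecule is an alkene, with C3 double-bonded to the terminal carbon C2. The right-hand side of each reaction holds one neutral molecule with two five-membered rings that share a nitrogen-nitrogen bond. Two bonds form, C8-C3 and N7-C2. C8-N1 drops to a single bond, and C3-C2 drops to a single bond. The formal charges on N1 and N7 are gone, and the new ring runs through N1, C8, C3, C2 and N7. The changed group sits directly on C3, an atom whose bonds change: on the left-hand side C3 is an alkene carbon, and on the right-hand side it is a ring carbon bonded to C8 and C2.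

Either member's reaction energy is a difference between the separate, relaxed molecules of the two sides: right-hand side less left-hand side; the four numbers rest on the structures optimised at B3LYP-D3(BJ)/def2-SVP, on which the harmonic frequencies are computed at the same level; lower means further towards the negative; at 1.0 kcal/mol or less apart, two reaction energies are too close to call; the reaction energies compared come from the single level B3LYP-D3(BJ)/def2-SVP, for the gas phase; the conditions behind a free energy are an ideal gas at 1 atm for each molecule, and 298.15 K; a product that is one molecule has less free motion than the two reactants had, and only the free energy counts that loss of entropy. In electronic energy the acetamido member shows a reaction energy of -39.1 kcal/mol, the cyclopropyl member one of -41.8 kcal/mol; the difference comes to 2.7 kcal/mol, and the lower value belongs to the cyclopropyl member. The reaction energies in free energy are -20.2 kcal/mol (the acetamido member) and -23.1 kcal/mol (the cyclopropyl member); the two differ by 2.9 kcal/mol, with the cyclopropyl member the lower. Subtracting the acetamido member's reaction energy from the cyclopropyl member's gives the energy of a formal exchange: the cyclopropyl member's reaction forwards, the acetamido member's backwards. Between electronic energy and free energy the shifts in reaction energy are +18.9 kcal/mol for the acetamido member, +18.7 kcal/mol for the cyclopropyl member; the difference was -2.7 kcal/mol and becomes -2.9 kcal/mol: a change of 0.2 kcal/mol. In this class, where 113 pairs of 146 reactions are counted, by size, reaction energies shift by 18.5 kcal/mol in the median and differences change by 0.6 kcal/mol; eight in ten differences change by no more than 1.0 kcal/mol; a lower member can be named in electronic energy in 82 pairs: in free energy the same member is lower in 72, the other in none, and the call is too close in 10; this pair was itself counted. For a pair of the class that was not counted, the difference in electronic energy serves as the estimate in free energy, to within 1.0 kcal/mol eight times out of ten; the lower member stays the lower in 72 of 82 pairs that can be ranked; one reaction energy alone shifts by 18.5 kcal/mol in the median, at least double the 0.6 kcal/mol of a difference; the accuracy of the harmonic treatment is not what these counts test. This pair's own difference changes by 0.2 kcal/mol between the two settings, within the rule's 1.0 kcal/mol; and the cyclopropyl member keeps the lower reaction energy from electronic energy to free energy.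

How often such an estimate holds was counted on some computed cases of the class; for further cases it may hold less often.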